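Which bonds change in `FC(F)[CH2:1][OH:9].CC(C)[N:5]=[C:6](C)C>>FC(F)[CH:1]=[O:9].CC(C)[NH:5][CH:6](C)C`, in what sequence, and how high is the barrier?

The alcohol carbon C1 carries the difluoromethyl group, the hydroxyl oxygen O9 with its hydrogen H9, and the hydrogen H1. The imine carbon C6 carries two methyl groups, and the imine nitrogen N5 carries an isopropyl group. C6 and N5 are joined by a double bond, and C1 and O9 by a single bond. The step drawn here, read from left to right, is an uncatalysed transfer of two hydrogens from an alcohol to an imine. As drawn, H9 goes from O9 to N5 and H1 goes from C1 to C6. O9-H9 and H1-C1 break, while H9-N5 and H1-C6 form. C1-O9 rises to a double bond and C6-N5 drops to a single bond.

From the structures the forecaster reasoned that H1 would leave C1 as a hydride and that H9 would move as a proton. The forecaster expected the difluoromethyl group to make that hydride harder to release. It expected the two methyl groups on C6 to lower the electrophilicity of C6. The forecaster concluded that both effects should push the barrier up. The forecaster reasoned that the two transfers would be coupled because neither an isolated alkoxide with an iminium ion nor an isolated carbanion should be reasonable. The path should therefore run in one stage through a single transition state. The forecaster thought that a basic N5 and a light H9 would put O9-H9 ahead of H1-C6. The forecaster judged that the step would be close to thermoneutral and that the transition state should be central.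

Unless something else is named, barriers are counted from the complex of the two partners and given in electronic energy, in the gas phase, at B3LYP-D3(BJ)/def2-SVP. Also, the charges are IAO charges and the bond orders are of Wiberg's kind, in the IAO basis.

Where does the transition state lie? The transition state comes at 40% of the stretch of the path in which the bonds change. The bonds to H9 and H1 are the ones to look at here. 40% of the way along the stretch of the path in which the bonds change, the electronic energy at B3LYP-D3(BJ)/def2-SVP in the gas phase lies 31.1 kcal/mol above the complex of the two partners; H1-C6 measures 1.53 Å (bond order 0.30), H9-N5 measures 1.06 Å (0.76), H1-C1 measures 1.26 Å (0.58), O9-H9 measures 1.67 Å (0.13). On the place of the transition state, the blind forecast that the transition state would be central holds: judged by how far the bond changes have come at the transition state, 59% on average (under 40% early, over 60% late), the transition state is central; the per cent of the stretch says where it lies on the way, which is another measure.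

Do the bonds change together or one after the other? The blind forecast that O9-H9 would change before H1-C6 along the path holds: along the path O9-H9 changes before H1-C6. For H9, O9-H9 is half changed at 21% of the stretch of the path in which the bonds change, and H9-N5 is half changed at 21% of that stretch. For H1, H1-C6 is half changed at 48% of that stretch, and H1-C1 is half changed at 47% of that stretch. The blind forecast that the path would run in one stage holds: along the path the bonds change in one stage.

How high is the barrier? The calculation arrives at a 36.7 kcal/mol barrier above the complex of the two partners, in electronic energy at ωB97M-V/def2-TZVP//B3LYP-D3(BJ)/def2-SVP in the gas phase. The path's own profile has a 31.1 kcal/mol barrier above the complex of the two partners, in electronic energy at B3LYP-D3(BJ)/def2-SVP in the gas phase. The blind forecast of 39.0 kcal/mol for the barrier in electronic energy above the complex of the two partners at B3LYP-D3(BJ)/def2-SVP in the gas phase was 7.9 kcal/mol too high.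

Then H1, between C1 and C6, is the atom to look at. 95% of the way along the stretch of the path in which the bonds change, the electronic energy at B3LYP-D3(BJ)/def2-SVP in the gas phase lies 19.5 kcal/mol above the complex of the two partners; H1-C6 measures 1.13 Å (bond order 0.81), H9-N5 measures 1.02 Å (0.89), H1-C1 measures 1.81 Å (0.09), O9-H9 measures 2.09 Å (0.02). At 95% of that stretch the path is not yet at its end: the energy there lies 4.0 kcal/mol above the minimum at the product end of the path. The calculation gives a reaction energy of 15.5 kcal/mol between the minima at the two ends of the path, in electronic energy at B3LYP-D3(BJ)/def2-SVP in the gas phase. At this level and between these minima, the step is more uphill than the forecaster's guess of close to thermoneutral.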